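`c1ccc(-[n:9]2[n:5][n:4][c:3](-c3ccncc3)[n:2]2)cc1`

A phenyl group sits on N9 and a pyridine ring on C3 of the tetrazole in the reaction `c1ccc(-[n:9]2[n:5][n:4][c:3](-c3ccncc3)[n:2]2)cc1>>c1ccc([N-:9][N+:2]#[C:3]c2ccncc2)cc1.[N:5]#[N:4]`. The step drawn here, read from left to right, is a loss of dinitrogen from a 2,5-disubstituted tetrazole to a nitrile imine. The tetrazole is a five-membered ring of four nitrogen atoms and one carbon atom. N5 and N4 stand side by side between N9 and C3, with N5 bonded to N9 and N4 bonded to C3. N2 stands on the other side of the ring, between C3 and N9. C3 is the only carbon atom of the ring, and its substituent is the pyridine ring, attached through the carbon atom opposite the pyridine nitrogen. N9 bears the phenyl group through a nitrogen-carbon bond. N2, N4 and N5 bear no substituent, and the reactant as drawn has no formal charges. The pyridine ring and the phenyl group are drawn unchanged on both sides of the arrow.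

Two bonds of the ring break: C3-N4 and N9-N5. They flank the pair N5 and N4, and this pair leaves the ring as one unit. Both C3-N2 and N5-N4 are ring bonds in the reactant; each stays in place and is drawn as a triple bond in the products. No bond forms between atoms that are unbonded in the reactant. One molecule gives two. The smaller is dinitrogen, `N#N`. The larger, `[C:3](#[N+:2][N-:9]c1ccccc1)c1ccncc1`, is an open chain with no tetrazole ring: C3, bearing the pyridine ring, has a triple bond to N2, which carries a formal positive charge, and N9, bearing the phenyl group, carries a formal negative charge. Both barriers count from the reactant at its lowest located minimum, at B3LYP-D3(BJ)/def2-SVP, with geometries and harmonic frequencies of that level, as an ideal gas at 298.15 K and 1 atm; in this class one molecule passes through the saddle point. The Gibbs free energy of activation is the electronic barrier plus the changes in zero-point energy and thermal enthalpy, plus the entropy term, which is minus the temperature times the change in entropy. 38.6 kcal/mol in electronic energy, 33.6 kcal/mol in free energy: a correction of -5.0 kcal/mol. The entropy term alone comes to -2.0 kcal/mol: a single molecule keeps its translation and nearly all its rotation on the way to the saddle point. 197 reactions counted for the class: a median correction of -4.7 kcal/mol, four in five between -5.0 kcal/mol and -4.1 kcal/mol; here it lies at the lower end of that range. A margin of 0.6 kcal/mol around the electronic barrier less 4.7 kcal/mol took in at least four in five of these reactions: keep it for a further reaction. For this reaction the median correction gives 33.9 kcal/mol, the computed barrier 33.6 kcal/mol: a gap of 0.3 kcal/mol, inside the margin.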